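The step to look at is `C[C:8]#[N+:3][CH-:4]/[C:10](C)=[C:9](/C1CCC1)[CH3:6]>>C/[CH:8]=[N:3]/[CH:4]=[C:10](/C)[C:9](C1CCC1)=[CH2:6]`. C8, the nitrile carbon, carries a methyl group and is joined by a triple bond to N3, which bears the positive charge. C4, next to N3, bears the negative charge and a hydrogen, and is linked to C10, which carries a further methyl group. C10 is double-bonded to C9, and C9 holds the cyclobutyl group and the methyl carbon C6, the source of H6. As drawn, from left to right, this step is a [1,6] shift of hydrogen from a methyl group, cis to the dipole on the far carbon of the vinyl group, to the nitrile carbon of a C-vinyl nitrile ylide, giving a 2-azatriene. Reading across the drawing, H6-C6 breaks and H6-C8 forms, C6-C9 rises to a double bond, C9-C10 drops to a single bond, C10-C4 rises to a double bond, and N3-C8 drops from a triple to a double bond.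

What has to be known before a number can be trusted? How high is the saddle point above the reactant? Is "the barrier" one number at all, or does it depend on how the energy is counted and at which level?

The convention comes first. In what follows, energies are given in electronic energy at ωB97M-V/def2-TZVP//B3LYP-D3(BJ)/def2-SVP in the gas phase and a barrier is counted from the reactant at its lowest located minimum, unless something else is named. On that count, the step has a barrier of 14.5 kcal/mol at ωB97M-V/def2-TZVP//B3LYP-D3(BJ)/def2-SVP in the gas phase, in electronic energy, above the reactant at its lowest located minimum.

A sceptic asks next what such a number leaves out. Zero-point energy is the vibrational energy that a molecule keeps even in its lowest vibrational state. What is the barrier with that term included? The calculation gives a barrier of 12.3 kcal/mol at ωB97M-V/def2-TZVP//B3LYP-D3(BJ)/def2-SVP in the gas phase, in electronic energy with zero-point energy, above the reactant at its lowest located minimum. The same question can be put at the level of the geometries. At B3LYP-D3(BJ)/def2-SVP in the gas phase, electronic energy with zero-point energy in place of electronic energy lowers the barrier, counted from the reactant at its lowest located minimum, by 2.2 kcal/mol.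

And in enthalpy? The saddle point stands at a barrier of 11.3 kcal/mol at ωB97M-V/def2-TZVP//B3LYP-D3(BJ)/def2-SVP in the gas phase, in enthalpy, above the reactant at its lowest located minimum. The check at the level of the geometries runs likewise: at B3LYP-D3(BJ)/def2-SVP in the gas phase, enthalpy in place of electronic energy lowers the barrier, counted from the reactant at its lowest located minimum, by 3.2 kcal/mol.

Free energy is the next thing to test, with plain harmonic modes to begin with: the step has a barrier of 14.4 kcal/mol at ωB97M-V/def2-TZVP//B3LYP-D3(BJ)/def2-SVP in the gas phase, in free energy (harmonic, 1 atm), above the reactant at its lowest located minimum. What does the treatment of the low modes do? With the low modes after Grimme, the step shows a barrier of 13.6 kcal/mol at ωB97M-V/def2-TZVP//B3LYP-D3(BJ)/def2-SVP in the gas phase, in free energy (low modes after Grimme, 1 atm), above the reactant at its lowest located minimum. Seen from the level of the geometries, at B3LYP-D3(BJ)/def2-SVP in the gas phase, free energy (low modes after Grimme, 1 atm) in place of electronic energy moves the barrier, counted from the reactant at its lowest located minimum, by 0.9 kcal/mol: the two values count as about the same. And the standard state? The two treatments then show a barrier of 14.4 kcal/mol at ωB97M-V/def2-TZVP//B3LYP-D3(BJ)/def2-SVP in the gas phase, in free energy (harmonic, 1 M), above the reactant at its lowest located minimum and a barrier of 13.6 kcal/mol at ωB97M-V/def2-TZVP//B3LYP-D3(BJ)/def2-SVP in the gas phase, in free energy (low modes after Grimme, 1 M), above the reactant at its lowest located minimum.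

Do the same structures give the same height at other levels? One set of structures, the saddle point and the minima on both sides as optimised at B3LYP-D3(BJ)/def2-SVP, gives a barrier in electronic energy above the reactant at its lowest located minimum in the gas phase of 12.0 kcal/mol at B3LYP-D3(BJ)/def2-SVP, 13.8 kcal/mol at M06-2X/6-31G(d), 15.6 kcal/mol at M06-2X/def2-TZVP and 14.5 kcal/mol at ωB97M-V/def2-TZVP. What do the shifts from the level of the geometries come to? Set against B3LYP-D3(BJ)/def2-SVP, M06-2X/6-31G(d)//B3LYP-D3(BJ)/def2-SVP raises the barrier, counted from the reactant at its lowest located minimum, by 1.8 kcal/mol; both barriers are in electronic energy in the gas phase. Next comes a further case: set against B3LYP-D3(BJ)/def2-SVP, M06-2X/def2-TZVP//B3LYP-D3(BJ)/def2-SVP raises the barrier, counted from the reactant at its lowest located minimum, by 3.6 kcal/mol; both barriers are in electronic energy in the gas phase.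

Where does the step lead? The step ends with a -21.3 kcal/mol reaction energy at B3LYP-D3(BJ)/def2-SVP in the gas phase, in electronic energy, between the minima at the two ends of the path. The path closes with a -27.5 kcal/mol reaction energy at ωB97M-V/def2-TZVP//B3LYP-D3(BJ)/def2-SVP in the gas phase, in electronic energy, between the minima at the two ends of the path.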